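`Fc1c(F)c(F)c([C@@H:4]2[CH:5]=[CH:8][S:2]2)c(F)c1F`

What happens at each atom of this small sulfur ring when it opens, and which groups sit on those atoms?

Start with the groups at the reacting atoms. C4 carries a pentafluorophenyl group and one hydrogen, and its other two partners are S2 and C5. C5 and C8 carry one hydrogen each, and S2 has no substituent. Here is the step as drawn, with those atoms labelled: `Fc1c(F)c(F)c([C@@H:4]2[CH:5]=[CH:8][S:2]2)c(F)c1F>>Fc1c(F)c(F)c(/[CH:4]=[CH:5]/[CH:8]=[S:2])c(F)c1F`.

As drawn, from left to right, this step is a four-electron ring opening of a 2H-thiete.

The reactant has a four-membered ring made of one sulfur and three carbons. Inside that ring, C5 and C8 share the double bond, while S2 is singly bonded to both C4 and C8. C4 is a stereocentre, and the drawing gives it one definite configuration.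

The product has no such ring. It is an open chain of three carbons with the pentafluorophenyl group at one end and sulfur at the other, and C8, bearing its hydrogen, makes it a thioaldehyde. The two molecules are isomers.

Going from left to right, S2-C4 breaks, and no new pair of atoms becomes bonded. S2-C8 rises to a double bond, which leaves S2 with C8 as its one partner. C8-C5 drops to a single bond. C5-C4 rises to a double bond, and C4 is no longer a stereocentre. The product is drawn with this double bond trans: the pentafluorophenyl group on C4 and C8 on C5 stand on opposite sides of it.

The geometries come from B3LYP-D3(BJ)/def2-SVP and stay the same at both levels; reaction energies are differences between the reactant and the product, each at its lowest located minimum; all energies are electronic energies in the gas phase. For this step the calculation gives a reaction energy of -8.6 kcal/mol at M06-2X/def2-TZVP and of -6.5 kcal/mol at ωB97M-V/def2-TZVP, a shift of +2.1 kcal/mol. Over 106 counted steps of this class, shifts run from +0.6 kcal/mol to +2.1 kcal/mol in eight cases of ten, with a median of +1.4 kcal/mol; this step, one of those counted, lies at the upper end of that span. For a further step in this class, add 1.4 kcal/mol to its reaction energy at M06-2X/def2-TZVP to estimate the one at ωB97M-V/def2-TZVP, give or take 0.8 kcal/mol, as far as that span reaches from the median; that margin is on the change of level alone; a margin of more than half the median (0.8 kcal/mol on 1.4 kcal/mol) leaves the sign of the shift settled in eight cases of ten and its size open between +0.6 kcal/mol and +2.1 kcal/mol: what carries over is which way, not how far. On this step: -8.6 kcal/mol plus 1.4 kcal/mol gives -7.2 kcal/mol; at ωB97M-V/def2-TZVP the calculation gives -6.5 kcal/mol, 0.7 kcal/mol away, inside the margin; taken over unchanged, the value at M06-2X/def2-TZVP would lie 2.1 kcal/mol from the one at ωB97M-V/def2-TZVP.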